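`O=[C:7]1CC=N[CH:4]1[C-:5]=[NH2+:9]`

C7-C5 forms and C7-C4 breaks: these are the two bonds that have to be made and broken. The starting structure is `O=[C:7]1CC=N[CH:4]1[C-:5]=[NH2+:9]`, the product is `O=[C:7]1CC=N[CH:4]=[C:5]1[NH2:9]`.

What do the drawings show? In the reactant C7 is the carbonyl carbon of a five-membered ring and is bonded to C4, the ring carbon next to the ring nitrogen. C4 carries a side chain outside the ring. The side chain begins with C5, drawn with a negative formal charge, and it ends with N9, drawn with a positive formal charge and a double bond to C5. In the product C5 has entered the ring and stands there between C4 and C7, so the ring now has six members. N9 is a plain amino group on C5.

What else changes in the drawing? C5-N9 drops to a single bond. C5-C4 rises to a double bond. The carbonyl carbon moves from one carbon to its neighbour, and C7, C4 and C5 are the reacting atoms, a ring of three at the transition state.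

Three things are open. Where do the atoms stand at the two ends of the stretch in which the bonds change? Where on that stretch does the transition state lie? How high is the barrier?

Two conventions come in before any number. On the energies, barriers are counted from the minimum at the reactant end of the path; unless something else is named they are given in electronic energy, in the gas phase, at B3LYP-D3(BJ)/def2-SVP. On the bonds, by bond order is meant the Wiberg bond order in the IAO basis.

Where do the atoms stand near the reactant end? The things to look at are the gap between C7 and C5 and the bond that still ties C7 to C4. The calculation finds that at 2% of the stretch of the path in which the bonds change the electronic energy at B3LYP-D3(BJ)/def2-SVP in the gas phase is 5.9 kcal/mol above the minimum at the reactant end of the path, with C7-C5 at 2.20 Å (bond order 0.08), C7-C4 at 1.57 Å (0.85).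

Where does the transition state lie? According to the computed path, the transition state lies at 38% of the stretch of the path in which the bonds change. Judged by how far the bond changes have come, the transition state is central.

Do the two bonds at C7 change in one go, or is there a pause on the way? The path has a single stage. On the new bond, C7-C5 reaches half of its change at 42% of the stretch of the path in which the bonds change. On the old bond, C7-C4 reaches half of its change at 48% of that stretch.

How high is the climb? The saddle point stands for a barrier of 15.0 kcal/mol in electronic energy above the minimum at the reactant end of the path at B3LYP-D3(BJ)/def2-SVP in the gas phase. An energy evaluation on the same geometries yields a barrier of 17.7 kcal/mol in electronic energy above the minimum at the reactant end of the path at ωB97M-V/def2-TZVP//B3LYP-D3(BJ)/def2-SVP in the gas phase.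

What is left to look at is the product end, where the same two distances from C7 are read again, along with the energy. In the optimised path, at 98% of the stretch of the path in which the bonds change the electronic energy at B3LYP-D3(BJ)/def2-SVP in the gas phase is 20.5 kcal/mol below the minimum at the reactant end of the path, with C7-C5 at 1.50 Å (bond order 0.99), C7-C4 at 2.19 Å (0.10).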